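Bonds to make, reading `C[N-:1][N+:5]#[C:9]C(F)(F)F.C[C:3](C)=[CH2:2]>>C[N:1]1[N:5]=[C:9](C(F)(F)F)[CH2:2][C:3]1(C)C`: C9-C2 and N1-C3. As drawn, from left to right, this step is a 1,3-dipolar cycloaddition of a nitrile imine to an alkene. The nitrile imine `C[N-:1][N+:5]#[C:9]C(F)(F)F` is a chain of three reacting atoms, with C9 and N1 at its ends and N5 between them. N1 carries a methyl group and the formal negative charge. N5 carries the formal positive charge. C9 carries the trifluoromethyl group. The alkene `[CH2:2]=[C:3](C)C` offers two carbons: C2 is a methylene end, and C3 carries two methyl groups. Each end of the chain takes one carbon of the alkene. C2-C3 drops to a single bond. C9-N5, drawn triple on the left, is drawn double on the right. The product `C[N:1]1[N:5]=[C:9](C(F)(F)F)[CH2:2][C:3]1(C)C` is a five-membered ring of N1, N5, C9, C2 and C3, with no formal charges. In that ring, the neighbours of C3 are N1, C2 and the two methyl carbons. The neighbours of C9 are N5, C2 and the carbon of the trifluoromethyl group. The neighbours of N1 are N5, C3 and its methyl carbon. As its zero a barrier has the separated molecules; every barrier here is an electronic energy at B3LYP-D3(BJ)/def2-SVP; nothing was optimised in a solvent model: the gas-phase geometries are kept, and the energy in such a model is computed on them as they are. From the gas phase to a conductor-like polarizable continuum model of acetonitrile this step's barrier goes from 2.1 kcal/mol to 4.1 kcal/mol; that makes a shift of +2.0 kcal/mol. Taking the 217 counted steps of the class together, a median shift of +2.2 kcal/mol is found, and a span of +1.4 kcal/mol to +3.0 kcal/mol for eight of ten; this step belongs to those counted and lies within that span. Should a further step of the class come up, the barrier in the gas phase plus 2.2 kcal/mol serves as the estimate of the one in the conductor-like model of acetonitrile, the margin being 0.8 kcal/mol, the span's greatest distance from the median; the margin is as wide as the shift scatters in the class and says nothing of a model's accuracy. On the present step 2.1 kcal/mol plus 2.2 kcal/mol comes out at 4.3 kcal/mol; computed in the conductor-like model of acetonitrile, the barrier is 4.1 kcal/mol, so that 0.2 kcal/mol lies between the two, inside the margin; without the 2.2 kcal/mol of the rule the gap is 2.0 kcal/mol.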